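Bonds to make in `Br[c:1]1o[cH:3][cH:7][cH:4]1.C[N:2]=[O:9]>>C[N:2]1[C@:1]2(Br)O[C@@H:3]([CH:7]=[CH:4]2)[O:9]1`: C1-N2 and C3-O9. As drawn, from left to right, this step is a hetero-Diels-Alder reaction of a diene with a heterodienophile. Nothing breaks as drawn. On the left, `Br[c:1]1[cH:4][cH:7][cH:3]o1` is a bromofuran, a five-membered ring of one oxygen and four carbons, with the bromine on C1 and hydrogens on C3, C4 and C7. Its partner `C[N:2]=[O:9]` is nitrosomethane: a methyl group on N2, and N2 double-bonded to O9. On the right, `C[N:2]1[O:9][C@@H:3]2[CH:7]=[CH:4][C@@:1]1(Br)O2` is a bicyclic molecule. C1-C4 drops to a single bond, C7-C3 drops to a single bond, and N2-O9 drops to a single bond. C4-C7 rises to a double bond. C1 now carries the bromine, the furan oxygen, N2 and C4; C3 carries its hydrogen, the furan oxygen, O9 and C7. N2 carries the methyl group, C1 and O9. The new six-membered ring runs C1, N2, O9, C3, C7, C4, and the furan oxygen bridges C1 and C3.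

Only the level of the energy changes: the geometries are those of B3LYP-D3(BJ)/def2-SVP; all energies are electronic energies in the gas phase; a reaction energy is the difference between the separate, relaxed molecules of the two sides. This step's reaction energy reads 3.1 kcal/mol at B3LYP/def2-SVP and -3.5 kcal/mol at B3LYP-D3(BJ)/def2-SVP, a shift of -6.6 kcal/mol; so the reaction energy changes sign with the level. Among the 648 steps counted for this class, the shift has a median of -6.7 kcal/mol, eight of ten from -8.3 kcal/mol to -5.1 kcal/mol; this step is among those counted and lies inside that span. Given a further step of the class, the class's rule gives its reaction energy at B3LYP-D3(BJ)/def2-SVP as the one at B3LYP/def2-SVP less 6.7 kcal/mol, with a margin of 1.6 kcal/mol (how far the span above reaches from its median); such a margin covers the move from one level to the other and says nothing of the error left at the second. Worked on this step, 3.1 kcal/mol less 6.7 kcal/mol makes -3.6 kcal/mol, where B3LYP-D3(BJ)/def2-SVP gives -3.5 kcal/mol; 0.1 kcal/mol apart, inside the margin.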